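`CO[B-:2](OC)([c:3]1ccc(Br)cc1)[N:4](C)[Cl:7]`

Boron B2 carries four groups as drawn: two methoxy groups, a para-bromophenyl ring bound through C3, and N4. The formal negative charge sits on B2. N4 carries a methyl group and Cl7, so a nitrogen-chlorine bond stands right next to the boron. Written out, the step is `CO[B-:2](OC)([c:3]1ccc(Br)cc1)[N:4](C)[Cl:7]>>CO[B:2](OC)[N:4](C)[c:3]1ccc(Br)cc1.[Cl-:7]`.

The step drawn here, read from left to right, is a shift of carbon from boron to nitrogen with loss of chloride.

Reading the two sides against each other: C3-N4 forms, C3-B2 breaks and N4-Cl7 breaks. On the right, B2 is neutral and three-coordinate, it still has both methoxy groups, and N4 still has its methyl group. Chloride ends up as a free ion.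

What should one make of this from the structures alone? The forecaster reasoned that strong boron-oxygen bonds would leave the boron-carbon bond as the labile one. It pictured the negative charge on boron being pushed into the departing chloride. The forecaster argued that chloride was an excellent leaving group on a weak nitrogen-chlorine bond. Those two points should ease the climb. The forecaster thought the para bromine would slow the shift slightly.

For the overall energy, a downhill step was expected. The forecaster reasoned that a weak nitrogen-chlorine bond was traded for a strong aryl carbon-nitrogen bond. It argued that the trigonal boron would gain pi donation from nitrogen and both methoxy oxygens. The forecaster thought the small chloride anion would be well stabilized by the polar continuum. It judged the lost boron-carbon bond to be the only cost.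

Now the calculation.

Unless the sentence names something else, read every energy as electronic energy at ωB97M-V/def2-TZVP on geometries from B3LYP-D3(BJ)/ma-def2-SVP (with p functions on hydrogen) in a conductor-like polarizable continuum model of tetrahydrofuran and every barrier as measured from the reactant at its lowest located minimum; the geometries were optimised in that medium too.

For the saddle point, the calculation gives a 23.3 kcal/mol barrier in electronic energy above the reactant at its lowest located minimum at ωB97M-V/def2-TZVP//B3LYP-D3(BJ)/ma-def2-SVP (with p functions on hydrogen) in a conductor-like polarizable continuum model of tetrahydrofuran.

The blind forecast of 13.0 kcal/mol for the barrier in electronic energy above the reactant at its lowest located minimum at ωB97M-V/def2-TZVP//B3LYP-D3(BJ)/ma-def2-SVP (with p functions on hydrogen) in a conductor-like polarizable continuum model of tetrahydrofuran came out 10.3 kcal/mol too low.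

From here I walk through the kinds of energy, starting from that bare electronic number. Zero-point energy is the energy a molecule's vibrations keep even in their lowest state. First on the ladder stands a 22.2 kcal/mol barrier in electronic energy with zero-point energy above the reactant at its lowest located minimum at ωB97M-V/def2-TZVP//B3LYP-D3(BJ)/ma-def2-SVP (with p functions on hydrogen) in a conductor-like polarizable continuum model of tetrahydrofuran.

Next comes a 22.4 kcal/mol barrier in enthalpy above the reactant at its lowest located minimum at ωB97M-V/def2-TZVP//B3LYP-D3(BJ)/ma-def2-SVP (with p functions on hydrogen) in a conductor-like polarizable continuum model of tetrahydrofuran.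

The following rung holds a 21.7 kcal/mol barrier in free energy (harmonic, 1 atm) above the reactant at its lowest located minimum at ωB97M-V/def2-TZVP//B3LYP-D3(BJ)/ma-def2-SVP (with p functions on hydrogen) in a conductor-like polarizable continuum model of tetrahydrofuran.

Changing the standard state brings a 21.7 kcal/mol barrier in free energy (harmonic, 1 M) above the reactant at its lowest located minimum at ωB97M-V/def2-TZVP//B3LYP-D3(BJ)/ma-def2-SVP (with p functions on hydrogen) in a conductor-like polarizable continuum model of tetrahydrofuran.

Now the low modes get their own treatment, and the step has a 21.9 kcal/mol barrier in free energy (low modes after Grimme, 1 atm) above the reactant at its lowest located minimum at ωB97M-V/def2-TZVP//B3LYP-D3(BJ)/ma-def2-SVP (with p functions on hydrogen) in a conductor-like polarizable continuum model of tetrahydrofuran.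

The last rung, with the standard state changed again, is a 21.9 kcal/mol barrier in free energy (low modes after Grimme, 1 M) above the reactant at its lowest located minimum at ωB97M-V/def2-TZVP//B3LYP-D3(BJ)/ma-def2-SVP (with p functions on hydrogen) in a conductor-like polarizable continuum model of tetrahydrofuran.

That leaves where the step leads.

The path shows a -75.8 kcal/mol reaction energy in electronic energy between the minima at the two ends of the path at B3LYP-D3(BJ)/ma-def2-SVP (with p functions on hydrogen) in a conductor-like polarizable continuum model of tetrahydrofuran.

The step has a -67.6 kcal/mol reaction energy in electronic energy between the minima at the two ends of the path at ωB97M-V/def2-TZVP//B3LYP-D3(BJ)/ma-def2-SVP (with p functions on hydrogen) in a conductor-like polarizable continuum model of tetrahydrofuran.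

The calculation also yields a -59.1 kcal/mol reaction energy in electronic energy between the separate, relaxed molecules of the two sides at ωB97M-V/def2-TZVP//B3LYP-D3(BJ)/ma-def2-SVP (with p functions on hydrogen) in a conductor-like polarizable continuum model of tetrahydrofuran.

As for the overall energy, the blind forecast of -48.0 kcal/mol for the reaction energy in electronic energy between the separate, relaxed molecules of the two sides at ωB97M-V/def2-TZVP//B3LYP-D3(BJ)/ma-def2-SVP (with p functions on hydrogen) in a conductor-like polarizable continuum model of tetrahydrofuran came out 11.1 kcal/mol too high.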